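Notes to self on one step, reacting atoms labelled: `FC(F)[C:8]([CH:3]=[C:9]=[O:10])=[O:4].FC(F)(F)/[N:7]=[CH:1]/c1ccccc1>>FC(F)[C:8]1=[CH:3][C:9](=[O:10])[N:7](C(F)(F)F)[C@H:1](c2ccccc2)[O:4]1`.

The forecaster thought C9 was the key to this step. The forecaster reasoned that the cumulated arrangement would leave C9 extremely electrophilic and open to attack. The forecaster expected N7 to attack it first.

Back to the drawing for a moment. The step drawn here, read from left to right, is a [4+2] cycloaddition of an alpha-oxoketene with an imine to a 2,3-dihydro-1,3-oxazin-4-one. Partner A is `[O:10]=[C:9]=[CH:3][C:8](=[O:4])C(F)F`, which bears C3, O4, C8, C9 and O10, and partner B is `FC(F)(F)/[N:7]=[CH:1]/c1ccccc1`, which bears C1 and N7. Two bonds form, O4-C1 and C9-N7. The drawn product holds a six-membered ring. C8-C3 rises to a double bond. O4-C8, C3-C9 and C1-N7 each drop to a single bond. The trifluoromethyl group stands on N7, the difluoromethyl group on C8 and the phenyl ring on C1.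

Now the rest of the forecast. The forecaster reasoned that the trifluoromethyl group would pull density from the nitrogen lone pair and raise the barrier. The forecaster reasoned that the difluoromethyl group would make C9 still more electrophilic and partly compensate. The forecaster argued that the phenyl ring would stabilise positive character building on C1 and that O4-C1 would lag behind C9-N7. The forecaster pictured C9-N7 as already short at the transition state and O4-C1 as still long. The forecaster judged the transition state central overall, since bonding at the ketene end would be developed while the oxygen end would have barely begun. The forecaster reasoned that counting from an already formed complex would leave the translational cost largely paid. The forecaster reasoned that the balance of a weak nucleophile against a strong electrophile would fix the barrier.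

On to the calculation, starting with the saddle point, which carries a single imaginary frequency of 133i cm-1.

At the ketene end the optimised structure has C9-N7 at 2.03 Å at the transition state. The forecast of 1.92 Å for C9-N7 is 0.11 Å shorter than the calculated value and counts as a hit. The finished ring has C9-N7 at 1.42 Å at the product end of the path.

Over at the oxygen end, the same structure has O4-C1 at 2.39 Å at the transition state. The forecast of 2.50 Å for O4-C1 is 0.11 Å longer than the calculated value and counts as a hit. The closed ring shows O4-C1 at 1.43 Å at the product end of the path.

Lengths are one measure, and bond orders are the other. By bond order is meant the Wiberg bond order in the IAO basis, by charge the IAO charge, at B3LYP-D3(BJ)/def2-SVP. The bond order of C9-N7 at the transition state, 0.33, is larger than that of O4-C1, 0.08. C9-N7 has covered 31% of the way to its product bond order at the transition state, and O4-C1 has covered 8% of the way to its product bond order. C9-N7 is further along than O4-C1 at the transition state. Among the bonds already present in the partners, the computed structure has a C8-C3 bond order of 1.23 at the transition state, a C3-C9 bond order of 1.43 and a C1-N7 bond order of 1.65. The two carbon-oxygen bonds stand at an O4-C8 bond order of 1.65 and an O10-C9 bond order of 1.98. The two forming bonds have made 20% of their change in bond order on average, with a synchronicity of 0.40 at the transition state.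

For the overall look of the saddle point: the blind forecast that the transition state would be central does not hold: the saddle point is early.

Back to the imaginary mode for a moment. Of the stretching of the two forming bonds in the imaginary mode, C9-N7 makes up 82%.

Charge is worth writing down as well. Partner B has given up 0.22 e of charge at the transition state, and partner A has taken up 0.22 e of charge at the transition state. On the imine nitrogen the calculation has a charge of -0.34 e on N7 at the reactant end of the path and a charge of -0.28 e on N7 at the transition state. On the ketene carbon it has a charge of 0.51 e on C9 at the reactant end of the path and a charge of 0.45 e on C9 at the transition state. For the frontier orbitals, the gap from the HOMO of partner A to the LUMO of partner B at B3LYP-D3(BJ)/def2-SVP, 5.4 eV, and the gap from the HOMO of partner B to the LUMO of partner A at B3LYP-D3(BJ)/def2-SVP, 5.3 eV, are about the same.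

Energies come last. The level is ωB97M-V/def2-TZVP//B3LYP-D3(BJ)/def2-SVP in the gas phase and the energies are given in free energy (low modes after Grimme, 1 atm), unless something else is named; a barrier is counted from the complex of the two partners. The electronic distortion energy of partner B at B3LYP-D3(BJ)/def2-SVP in the gas phase, 2.0 kcal/mol, is smaller than that of partner A, 17.0 kcal/mol. Against that distortion stands an electronic interaction energy of -21.1 kcal/mol between the two distorted partners at the transition state at B3LYP-D3(BJ)/def2-SVP in the gas phase. For the step as a whole the calculation has a -14.9 kcal/mol reaction energy in free energy (low modes after Grimme, 1 atm) between the minima at the two ends of the path at ωB97M-V/def2-TZVP//B3LYP-D3(BJ)/def2-SVP in the gas phase.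

Last of all, the height of the climb. With the saddle point and the minima on both sides kept as optimised at B3LYP-D3(BJ)/def2-SVP, the barrier in free energy (low modes after Grimme, 1 atm) above the complex of the two partners in the gas phase comes to 9.5 kcal/mol at B3LYP-D3(BJ)/def2-SVP, 10.0 kcal/mol at B3LYP-D3(BJ)/6-31G(d), 13.7 kcal/mol at M06-2X/def2-TZVP, 8.4 kcal/mol at PBE0-D3(BJ)/def2-SVP and 13.6 kcal/mol at ωB97M-V/def2-TZVP. The blind forecast of 13.5 kcal/mol for the barrier in free energy (low modes after Grimme, 1 atm) above the complex of the two partners at ωB97M-V/def2-TZVP//B3LYP-D3(BJ)/def2-SVP in the gas phase lies 0.1 kcal/mol under the calculated value and counts as a hit.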